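To get across `FC(F)(F)/[CH:7]=[CH:3]/COC/[CH:6]=[CH:4]/[C:8](Cl)=[CH2:9]>>FC(F)(F)[C@@H:7]1[CH2:9][C:8](Cl)=[CH:4][C@H:6]2COC[C@H:3]21`, C9-C7 and C6-C3 have to form, and no bond is lost outright. The work falls on the drawn double bonds: C7-C3 drops to a single bond, C4-C6 drops to a single bond, C9-C8 drops to a single bond, and C8-C4 rises to a double bond. The step drawn here, read from left to right, is an intramolecular Diels-Alder reaction.

Looking at the drawing, C7 carries the trifluoromethyl group and C8 carries the chlorine. C3 and C6 are tied to each other through a chain of two methylene groups and one oxygen. In the product that chain is part of a five-membered ring, and the carbons C3, C4, C6, C7, C8 and C9 make up a six-membered ring. The saddle point between the two ends was located at B3LYP-D3(BJ)/def2-SVP in gas phase, and the ring fusion there is cis. Every other level in this account is a single point on the structures from that optimisation.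

Two things are open for anyone planning this closure. How high is the barrier at each level? And where does the product lie against the reactant at each level?

Unless the sentence names something else, read every energy as electronic energy at B3LYP-D3(BJ)/def2-SVP in the gas phase and every barrier as measured from the reactant at its lowest located minimum. For this ring closure, the calculation gives a 20.7 kcal/mol barrier at B3LYP-D3(BJ)/def2-SVP in the gas phase, in electronic energy, above the reactant at its lowest located minimum. The single points begin with a 26.6 kcal/mol barrier at B3LYP/6-31G(d)//B3LYP-D3(BJ)/def2-SVP in the gas phase, in electronic energy, above the reactant at its lowest located minimum. The same saddle point next carries a 21.7 kcal/mol barrier at M06-2X/6-31G(d)//B3LYP-D3(BJ)/def2-SVP in the gas phase, in electronic energy, above the reactant at its lowest located minimum. Then comes a 24.0 kcal/mol barrier at M06-2X/6-311+G(d,p)//B3LYP-D3(BJ)/def2-SVP in the gas phase, in electronic energy, above the reactant at its lowest located minimum. The structures also carry a 24.2 kcal/mol barrier at ωB97X-D/def2-SVP//B3LYP-D3(BJ)/def2-SVP in the gas phase, in electronic energy, above the reactant at its lowest located minimum. The last of the five single points comes to a 27.2 kcal/mol barrier at ωB97X-D/def2-TZVP//B3LYP-D3(BJ)/def2-SVP in the gas phase, in electronic energy, above the reactant at its lowest located minimum.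

Now the product end of the path, with the levels in the same order. The two new rings come with a reaction energy of -39.2 kcal/mol at B3LYP-D3(BJ)/def2-SVP in the gas phase, in electronic energy, between the reactant and the product, each at its lowest located minimum. The single points start from a reaction energy of -34.5 kcal/mol at B3LYP/6-31G(d)//B3LYP-D3(BJ)/def2-SVP in the gas phase, in electronic energy, between the reactant and the product, each at its lowest located minimum. Next stands a reaction energy of -46.2 kcal/mol at M06-2X/6-31G(d)//B3LYP-D3(BJ)/def2-SVP in the gas phase, in electronic energy, between the reactant and the product, each at its lowest located minimum. After that the bicyclic product shows a reaction energy of -41.1 kcal/mol at M06-2X/6-311+G(d,p)//B3LYP-D3(BJ)/def2-SVP in the gas phase, in electronic energy, between the reactant and the product, each at its lowest located minimum. The closure then carries a reaction energy of -48.0 kcal/mol at ωB97X-D/def2-SVP//B3LYP-D3(BJ)/def2-SVP in the gas phase, in electronic energy, between the reactant and the product, each at its lowest located minimum. The list ends with a reaction energy of -41.4 kcal/mol at ωB97X-D/def2-TZVP//B3LYP-D3(BJ)/def2-SVP in the gas phase, in electronic energy, between the reactant and the product, each at its lowest located minimum.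

A barrier in a paper is always a barrier at some level, so I want each single point set against the level of the geometry, in the order used above. For this closure, going from B3LYP-D3(BJ)/def2-SVP to B3LYP/6-31G(d)//B3LYP-D3(BJ)/def2-SVP, in electronic energy in the gas phase, raises the barrier, counted from the reactant at its lowest located minimum, by 5.9 kcal/mol. At the next level in the order, going from B3LYP-D3(BJ)/def2-SVP to M06-2X/6-31G(d)//B3LYP-D3(BJ)/def2-SVP, in electronic energy in the gas phase, moves the barrier, counted from the reactant at its lowest located minimum, by 1.0 kcal/mol: the two values count as about the same. With the basis set changed, going from B3LYP-D3(BJ)/def2-SVP to M06-2X/6-311+G(d,p)//B3LYP-D3(BJ)/def2-SVP, in electronic energy in the gas phase, raises the barrier, counted from the reactant at its lowest located minimum, by 3.3 kcal/mol. Turning to the remaining two levels, going from B3LYP-D3(BJ)/def2-SVP to ωB97X-D/def2-SVP//B3LYP-D3(BJ)/def2-SVP, in electronic energy in the gas phase, raises the barrier, counted from the reactant at its lowest located minimum, by 3.5 kcal/mol. Finally, going from B3LYP-D3(BJ)/def2-SVP to ωB97X-D/def2-TZVP//B3LYP-D3(BJ)/def2-SVP, in electronic energy in the gas phase, raises the barrier, counted from the reactant at its lowest located minimum, by 6.5 kcal/mol.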